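The forecaster in this case saw the structures, the bonds that change, the level and the medium, and it saw no energy, no distance and no bond order from the calculation. The reaction as drawn is `C[C:7](=[O:8])[O:3][C:2]1([CH3:9])CCCC1>>C[C:7]([OH:8])=[O:3].C1CC[C:2](=[CH2:9])C1`. The step drawn here, read from left to right, is an ester pyrolysis (syn elimination of an acid from a carboxylic or carbonic ester).

The structures can be read directly. C2 belongs to a five-membered ring and bears O3, the methyl carbon C9 and two ring carbons. O3 links C2 to C7, and C7 carries the doubly bonded O8 and a methyl group. H9 is one of the three hydrogens on C9. One bond forms, H9-O8, and two break, H9-C9 and C2-O3. In the products C9-C2 rises to a double bond, O3-C7 gains double-bond character and C7-O8 drops to a single bond. The reacting atoms H9, O8, C7, O3, C2 and C9 form a ring of six atoms at the transition state.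

The forecaster reasoned that the tertiary carbon C2 would tolerate positive charge as O3 departed, and that its bond to O3 would start out weakened. It thought that a hydrogen taken from a methyl group would be the least favourable case for transfer, but it judged that the alkyl substitution at C2 would outweigh this. To the forecaster the acetyl methyl and the cyclopentane ring were spectators. The forecaster expected a barrier below that of an unsubstituted acetate. It reasoned that the barrier should still carry the cost of breaking a carbon-hydrogen bond and a carbon-oxygen bond in one motion. The forecaster guessed a figure for the barrier along these lines.

The forecaster pictured the C2-O3 bond as stretched at the saddle point, and it pictured H9 in transit between C9 and O8. It guessed a distance for each of the two bonds to H9. The forecaster concluded that with both bond changes under way and the alkene forming the transition state should be central.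

Now the energies: what follows is electronic energy at ωB97M-V/def2-TZVP on geometries from B3LYP-D3(BJ)/def2-SVP in the gas phase wherever nothing else is named, with each barrier counted from the reactant at its lowest located minimum. The whole step carries a reaction energy of 19.2 kcal/mol in electronic energy between the separate, relaxed molecules of the two sides at ωB97M-V/def2-TZVP//B3LYP-D3(BJ)/def2-SVP in the gas phase. The climb to the saddle point comes out as a barrier of 44.9 kcal/mol in electronic energy above the reactant at its lowest located minimum at ωB97M-V/def2-TZVP//B3LYP-D3(BJ)/def2-SVP in the gas phase. The blind forecast of 42.0 kcal/mol for the barrier in electronic energy above the reactant at its lowest located minimum at ωB97M-V/def2-TZVP//B3LYP-D3(BJ)/def2-SVP in the gas phase came out 2.9 kcal/mol too low.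

The optimised saddle point has a single imaginary frequency of 827i cm-1. Of the stretching of the three forming and breaking bonds in the imaginary mode, H9-O8 makes up 56%. Likewise, of the stretching of the three forming and breaking bonds in the imaginary mode, H9-C9 makes up 40%. For the remaining bond, of the stretching of the three forming and breaking bonds in the imaginary mode, C2-O3 makes up 3%.

The geometry can now be taken bond by bond. The bond that forms on H9 shows an H9-O8 distance of 0.99 Å at the product end of the path and an H9-O8 distance of 1.41 Å at the transition state. The forecast of 1.25 Å for H9-O8 came out 0.16 Å too short. On the carbon side of the transferring hydrogen, the path holds an H9-C9 distance of 1.10 Å at the reactant end of the path and an H9-C9 distance of 1.25 Å at the transition state. The forecast of 1.35 Å for H9-C9 came out 0.10 Å too long, which counts as a hit. The carbon-oxygen bond that breaks shows a C2-O3 distance of 1.47 Å at the reactant end of the path and a C2-O3 distance of 2.22 Å at the transition state.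

Distances alone leave open how far each bond has come, and a second measure is needed. Here by bond order is meant the Wiberg bond order in the IAO basis, by charge the IAO charge, at B3LYP-D3(BJ)/def2-SVP. The three bonds on the drawn list carry an H9-O8 bond order of 0.29 at the transition state, an H9-C9 bond order of 0.56 and a C2-O3 bond order of 0.23. Around the rest of the ring stand a C9-C2 bond order of 1.30, an O3-C7 bond order of 1.46 and a C7-O8 bond order of 1.44. As a direct comparison, the bond order of C2-O3 at the transition state, 0.23, is smaller than that of H9-C9, 0.56.

Progress puts these values on a common scale. H9-O8 stands at 36% of its change in bond order at the transition state, H9-C9 stands at 43% of its change in bond order, and C2-O3 stands at 73% of its change in bond order. C2-O3 is further along than H9-C9 at the transition state, and C2-O3 is further along than H9-O8 at the transition state. Over the whole path, along the path H9-C9 and H9-O8 change together, and along the path the bonds change in one stage. The three bonds show a synchronicity of 0.78 at the transition state. On average the three forming and breaking bonds stand at 51% of their change in bond order at the transition state. The blind forecast that the transition state would be central holds: the saddle point is central.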